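Let us start with the bonds. In `C[CH:6]([OH:3])[O:2][C:8](N)=O` the bond C8-O3 forms, while C8-O2 breaks and C6-O3 breaks. The remaining link, C6-O2, rises to a double bond. What do you get when all of that is done? You get `C[CH:6]=[O:2]` and `N[C:8](=O)[OH:3]`. Follow the hydroxyl oxygen O3 with your finger. It starts on C6 and ends on C8, keeping its hydrogen. O2 starts as the bridge from C6 to C8 and ends as the carbonyl oxygen on C6.

Which atoms take part at the saddle point? There are four of them, C6, O3, C8 and O2, and at the saddle point these reacting atoms form a ring of four atoms.

Now you need energies, and with them a convention. Here it is: barriers are counted from the minimum at the reactant end of the path; unless something else is named they are given in electronic energy, in the gas phase, at B3LYP-D3(BJ)/def2-SVP. The saddle point and the minima on both sides were optimised at B3LYP-D3(BJ)/def2-SVP, and every other level is a single point on those structures. That leaves you with questions to carry along. How does the barrier of this step differ when the dispersion term is left out? How does it differ at the two levels with the triple-zeta basis set? How high is it at each of them?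

Take the shifts before the barriers. As for the dispersion term, at B3LYP-D3(BJ)/def2-SVP, in electronic energy, the D3(BJ) dispersion term moves the barrier, counted from the minimum at the reactant end of the path, by 0.8 kcal/mol, which counts as about the same. Next in line is a different level with another basis set, where going from B3LYP-D3(BJ)/def2-SVP to M06-2X/def2-TZVP//B3LYP-D3(BJ)/def2-SVP, in electronic energy in the gas phase, raises the barrier, counted from the minimum at the reactant end of the path, by 4.8 kcal/mol. For the remaining level, going from B3LYP-D3(BJ)/def2-SVP to ωB97M-V/def2-TZVP//B3LYP-D3(BJ)/def2-SVP, in electronic energy in the gas phase, moves the barrier, counted from the minimum at the reactant end of the path, by 0.8 kcal/mol, which counts as about the same.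

Now the barriers themselves, in the same order of levels. At the geometry's own level the calculation finds a barrier of 56.0 kcal/mol in electronic energy above the minimum at the reactant end of the path at B3LYP-D3(BJ)/def2-SVP in the gas phase. With the dispersion term taken away, this saddle point has a barrier of 56.8 kcal/mol in electronic energy above the minimum at the reactant end of the path at B3LYP/def2-SVP//B3LYP-D3(BJ)/def2-SVP in the gas phase. What comes next? You meet a barrier of 60.8 kcal/mol in electronic energy above the minimum at the reactant end of the path at M06-2X/def2-TZVP//B3LYP-D3(BJ)/def2-SVP in the gas phase. The series of levels closes with a barrier of 56.8 kcal/mol in electronic energy above the minimum at the reactant end of the path at ωB97M-V/def2-TZVP//B3LYP-D3(BJ)/def2-SVP in the gas phase.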